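Let us begin with what the forecaster could see, and what not. It had the two drawn structures, the list of bonds that change, and the question; no computed number was in front of it. On the board, partner A is `[H]/[C-:4]=[O+:6]\[H]`, which bears C4 and O6, and partner B is `C=[C:9](O)[O:5]CC`, which bears O5 and C9. In the drawing C4 carries a formal negative charge and O6 a formal positive one. C9 in partner B bears a hydroxyl group, the ethoxy oxygen O5 and a terminal methylene group. The product is `C=[C:9](O)[CH:4]([OH:6])[O:5]CC`. Reading one drawing against the other: C4-C9 forms, C4-O5 forms, and C9-O5 breaks, which puts C4 between C9 and O5.

Now the reasoning. The forecaster pictured a three-centre process in which the ethoxy group would migrate across the new carbon-carbon bond. It reasoned that the oxygen substituents on C9 should ease the change, but that breaking a carbon-oxygen single bond in a three-membered arrangement should remain costly. For the geometry, the forecaster expected the new carbon-carbon bond to be partly made yet still long, and it expected the breaking carbon-oxygen bond to be stretched yet still intact. The forecaster concluded that the transition state should sit centrally, since it thought making and breaking would both be partway along.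

We turn to the optimised saddle point, where C4, C9 and O5 form the three-membered ring and C4-O6 lies outside it. For the new carbon-carbon contact the calculation finds a C4-C9 distance of 1.86 Å at the transition state, against a C4-C9 distance of 1.52 Å at the product end of the path. On this length, the blind forecast of 2.05 Å for C4-C9 at the transition state was 0.19 Å too long. The second new bond appears with a C4-O5 distance of 1.74 Å. For the bond that has to go, the path starts from a C9-O5 distance of 1.38 Å at the reactant end of the path and reaches a C9-O5 distance of 1.52 Å at the transition state. The forecast of 1.62 Å for C9-O5 was 0.10 Å too long, which counts as a hit.

How far has each bond come? A word on terms: by bond order is meant the Wiberg bond order in the IAO basis, by charge the IAO charge, at B3LYP-D3(BJ)/def2-SVP. Then C4-C9 has covered 49% of the way to its product bond order at the transition state, and C4-O5 has covered 54% of the way to its product bond order. For the breaking bond, C9-O5 has covered 31% of the way to its product bond order. The exocyclic bond shows a C4-O6 bond order of 1.22. Over the ring, on average the three forming and breaking bonds stand at 44% of their change in bond order, and we also have a synchronicity of 0.84 at the transition state. As to where the saddle point lies, the blind forecast that the transition state would be central holds: the transition state is central.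

Only now do we need energies, and the convention goes on the board once: the level is ωB97M-V/def2-TZVP//B3LYP-D3(BJ)/def2-SVP in the gas phase and the energies are given in electronic energy, unless something else is named; a barrier is counted from the complex of the two partners. Across the whole path the computed result is a -66.1 kcal/mol reaction energy in electronic energy between the minima at the two ends of the path at ωB97M-V/def2-TZVP//B3LYP-D3(BJ)/def2-SVP in the gas phase. The climb itself comes out as a 33.6 kcal/mol barrier in electronic energy above the complex of the two partners at ωB97M-V/def2-TZVP//B3LYP-D3(BJ)/def2-SVP in the gas phase. Set against that, the blind forecast of 32.0 kcal/mol for the barrier in electronic energy above the complex of the two partners at ωB97M-V/def2-TZVP//B3LYP-D3(BJ)/def2-SVP in the gas phase was 1.6 kcal/mol too low, which counts as a hit.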